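`CC(C)/[CH:3]=[S+:9]/[O-:8].CO[C:6](C)=[CH2:5]`

You are looking at a ring of five atoms: C3, S9, O8, C5 and C6. These are the reacting atoms, so keep your eye on them. Here is the reaction as drawn: `CC(C)/[CH:3]=[S+:9]/[O-:8].CO[C:6](C)=[CH2:5]>>CO[C@@:6]1(C)[C@H:3](C(C)C)[S:9][O:8][CH2:5]1`. As drawn, from left to right, this step is a 1,3-dipolar cycloaddition of a sulfine (a thiocarbonyl oxide) to an alkene. This sulfine has two forms, and this step starts from the one with the larger group on carbon across from the oxygen; its barrier and reaction energy count from that form alone.

Who brings what? Partner A is `CC(C)/[CH:3]=[S+:9]/[O-:8]`, which bears C3, O8 and S9, and partner B is `[CH2:5]=[C:6](C)OC`, which bears C5 and C6.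

Now read the two sides of the drawing against each other. Which bonds are new? There are two, C3-C6 and O8-C5, and with them the ring closes. What gives way in exchange? C3-S9 drops to a single bond, and C6-C5 drops to a single bond. What sits on the reacting atoms? C3 carries a hydrogen and an isopropyl group. C6 carries a methoxy group and a methyl group. C5 is a methylene end. S9 and O8 bear no further group. Two questions stay open for now: how far has each new bond come at the transition state, and how high is the barrier?

First, the electrons. Which pairing of frontier orbitals lies closer in energy? In the calculation, the gap from the HOMO of partner B to the LUMO of partner A at B3LYP-D3(BJ)/def2-SVP, 4.2 eV, is smaller than the gap from the HOMO of partner A to the LUMO of partner B at B3LYP-D3(BJ)/def2-SVP, 7.6 eV.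

Now go to the transition state. How long are the two forming bonds there? The optimised structure has 2.23 Å for C3-C6 and 2.04 Å for O8-C5 at the transition state. Those same bonds finish with a C3-C6 distance of 1.57 Å at the product end of the path and an O8-C5 distance of 1.41 Å.

A word on terms: by bond order is meant the Wiberg bond order in the IAO basis, by charge the IAO charge, at B3LYP-D3(BJ)/def2-SVP. What do the forming bonds carry at the transition state? You find a C3-C6 bond order of 0.38 at the transition state and an O8-C5 bond order of 0.40. How far along is each one? C3-C6 has covered 40% of the way to its product bond order, and O8-C5 has covered 41% of the way to its product bond order. Which of the two new bonds has come further? O8-C5 and C3-C6 are about equally far along at the transition state.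

Turn now to the bonds that lose order. The same structure has a C3-S9 bond order of 1.28 at the transition state, a C6-C5 bond order of 1.40 and an S9-O8 bond order of 1.10.

Where does this point lie between the two ends of the path? The saddle point is central. How many stages does the path have? The path has a single stage.

Only now comes the energy, and one convention comes with it: unless something else is named, barriers are counted from the complex of the two partners and given in electronic energy, in the gas phase, at ωB97M-V/def2-TZVP//B3LYP-D3(BJ)/def2-SVP. How high is the climb? The calculation gives a barrier of 34.9 kcal/mol in electronic energy above the complex of the two partners at ωB97M-V/def2-TZVP//B3LYP-D3(BJ)/def2-SVP in the gas phase. And where does the step end? You arrive at a reaction energy that comes to -20.5 kcal/mol in electronic energy between the minima at the two ends of the path at ωB97M-V/def2-TZVP//B3LYP-D3(BJ)/def2-SVP in the gas phase.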